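The forecaster saw the structures, the bonds that change, the level and the medium, and no number of the calculation. The step as drawn is `C[C:5]#[C:9][C@@H:3](c1c(F)c(F)c(F)c(F)c1F)[O:7][S:1]C>>C[C:5](=[C:9]=[CH:3]c1c(F)c(F)c(F)c(F)c1F)[S@:1](C)=[O:7]`. The step drawn here, read from left to right, is a [2,3]-sigmatropic rearrangement of a propargylic sulfenate to an allenyl sulfoxide.

On the left, S1 carries a methyl group and is joined to O7, and O7 is joined to C3. C3 carries one hydrogen, a pentafluorophenyl ring and the alkyne carbon C9. C9 is triply bonded to C5, and C5 carries the second methyl group. C5-S1 forms and C3-O7 breaks. On the right, S1 carries its methyl group, O7 and C5, and the carbons C5, C9 and C3 make up the allene. C9-C3 rises to a double bond and O7-S1 rises to a double bond. C5-C9 is a triple bond on the left and a double bond on the right. The reacting atoms S1, O7, C3, C9 and C5 form a ring of five atoms at the transition state.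

The forecaster reasoned that the sulfur-oxygen single bond should be weak and the sulfinyl product considerably more stable, so the step should release a good deal of energy. The forecaster argued that the linear alkyne would have to bend to reach the sulfur, which should make the step somewhat demanding. The forecaster assumed that some positive character would develop at C3 during the breaking of the carbon-oxygen bond. To the forecaster the pentafluorophenyl ring was strongly electron-withdrawing, so it should disfavour that polarisation and push the barrier up. The methyl group on C5 was expected to help a little by enriching the alkyne end that sulfur attacks, a premise that is probably mistaken, since this methyl group mainly enriches C9 and sulfur attacks as a nucleophile. The methyl group on sulfur was thought to play no part. The forecaster judged the barrier by weighing these influences against one another.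

For the geometry, the carbon-oxygen bond was expected to be stretched but not severed at the transition state. The forming carbon-sulfur bond should still be long and well beyond its final value, since the sulfur would have approached without yet bonding. The forecaster reasoned that the energy released should keep the transition state from being late. Bond breaking should be partly done and bond forming somewhat less advanced; the forecaster concluded that the transition state should be central.

For the energies, here the level is ωB97X-D/def2-TZVP//B3LYP-D3(BJ)/def2-SVP in the gas phase, energies are told in electronic energy with zero-point energy and a barrier is measured from the minimum at the reactant end of the path, save where something else is named. The calculation gives an 18.9 kcal/mol barrier at ωB97X-D/def2-TZVP//B3LYP-D3(BJ)/def2-SVP in the gas phase, in electronic energy with zero-point energy, above the minimum at the reactant end of the path. The blind forecast of 23.0 kcal/mol for the barrier in electronic energy with zero-point energy above the minimum at the reactant end of the path at ωB97X-D/def2-TZVP//B3LYP-D3(BJ)/def2-SVP in the gas phase lies 4.1 kcal/mol over the calculated value.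

Next comes the geometry of the forming bond. The optimised structures have C5-S1 at 1.88 Å at the product end of the path and C5-S1 at 2.58 Å at the transition state. The forecast of 2.35 Å for C5-S1 is 0.23 Å shorter than the calculated value.

The breaking bond appears in the same structures as C3-O7 at 1.44 Å at the reactant end of the path and C3-O7 at 2.00 Å at the transition state. The forecast of 2.05 Å for C3-O7 is 0.05 Å longer than the calculated value and counts as a hit. The path runs in one stage.

How far have the bonds come along that path? The bond orders are of Wiberg's kind, in the IAO basis and the charges are IAO charges, at B3LYP-D3(BJ)/def2-SVP. The saddle point carries C5-S1 with a bond order of 0.23 at the transition state and C3-O7 with a bond order of 0.39. Around the ring stand C9-C3 with a bond order of 1.34, O7-S1 with a bond order of 1.15 and C5-C9 with a bond order of 2.44. The oxygen atom shows a charge of -0.50 e on O7 at the reactant end of the path and a charge of -0.66 e on O7 at the transition state. The sulfur atom shows a charge of 0.33 e on S1 at the reactant end of the path and a charge of 0.63 e on S1 at the transition state. C5-S1 stands at 30% of its change in bond order, and C3-O7 stands at 59% of its change in bond order. Along the path C5-S1 lags behind C3-O7. The two forming and breaking bonds have made 45% of their change in bond order on average at the transition state, with a synchronicity of 0.68 at the transition state. The blind forecast that the transition state would be central holds: the transition state is central.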